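The forecaster could see the structures, the bonds that change, the level and the medium. It could see no number of the calculation. I begin from the same place. The step is `CC/[CH:3]=[N+:9](/C)[CH2-:1].c1cncc([C:7]#[CH:5])c1>>CC[C@@H:3]1[N:9](C)[CH2:1][CH:5]=[C:7]1c1cccnc1`. The step drawn here, read from left to right, is a 1,3-dipolar cycloaddition of an azomethine ylide to an alkyne. Partner A is `[CH2-:1]/[N+:9](C)=[CH:3]\CC`, which bears C1, C3 and N9, and partner B is `[CH:5]#[C:7]c1cccnc1`, which bears C5 and C7.

I read the drawing first. C1 is a bare methylene end. C3 carries the ethyl group, and N9 carries the methyl group. C7 carries the pyridine ring, and C5 is the terminal alkyne carbon. Two bonds form, C3-C7 and C1-C5. The product holds a ring of five atoms: N9, C1, C5, C7 and C3.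

Now the forecaster's reasoning. The forecaster judged partner A to be unstabilized and very high in energy. It reasoned that the filled orbital of partner A should meet the empty orbital of partner B. The forecaster thought the pyridine ring would polarize the alkyne. C5 should then carry the larger coefficient in the empty orbital and be the exposed site. C1 should carry the larger coefficient in the filled orbital. The forecaster reasoned that the substituents on C3 and C7 would hold that contact back. So the forecaster expected C1-C5 to be the shorter of the two contacts at the transition state. The forecaster argued that a reactive partner A and a strongly exothermic closure should give a low barrier. It thought the bending of the alkyne would cost something, and it reasoned that the pyridine ring would make up for it. The forecaster concluded that long forming bonds should mean an early transition state.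

Now the calculation. I start at the saddle point, which comes with a single imaginary frequency of 251i cm-1. I take one contact at a time. The optimised structure has C3-C7 at 2.69 Å at the transition state. The forecast of 2.45 Å for C3-C7 was 0.24 Å too short. The other contact stands at C1-C5 at 2.40 Å. The forecast of 2.15 Å for C1-C5 was 0.25 Å too short. In the closed ring I find C3-C7 at 1.52 Å at the product end of the path and C1-C5 at 1.50 Å.

How far have the bonds come? For this question, by bond order is meant the Wiberg bond order in the IAO basis, by charge the IAO charge, at B3LYP-D3(BJ)/def2-SVP. The new contacts show a C3-C7 bond order of 0.13 at the transition state and a C1-C5 bond order of 0.25. The bonds already drawn in the partners show a C3-N9 bond order of 1.38, a C7-C5 bond order of 2.58 and a C1-N9 bond order of 1.30. C3-C7 has made 11% of its change in bond order, and C1-C5 has made 21% of its change in bond order. The two forming bonds have made 16% of their change in bond order on average. The blind forecast that the transition state would be early holds: the transition state is early.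

What does the motion look like? C3-C7 makes up 20% of the stretching of the two forming bonds in the imaginary mode, and C1-C5 makes up 80% of the stretching of the two forming bonds in the imaginary mode. Along the path C1-C5 changes before C3-C7. Along the path the bonds change in one stage.

I turn to the energies. Energies are given in electronic energy at ωB97M-V/def2-TZVP//B3LYP-D3(BJ)/def2-SVP in the gas phase and a barrier is counted from the separated molecules, unless something else is named. Bending the partners into shape comes with an electronic distortion energy of partner A of 5.3 kcal/mol at B3LYP-D3(BJ)/def2-SVP in the gas phase and an electronic distortion energy of partner B of 4.7 kcal/mol at B3LYP-D3(BJ)/def2-SVP in the gas phase. Against that stands an electronic interaction energy of -14.5 kcal/mol between the two distorted partners at the transition state at B3LYP-D3(BJ)/def2-SVP in the gas phase. The whole step carries a reaction energy of -86.8 kcal/mol at ωB97M-V/def2-TZVP//B3LYP-D3(BJ)/def2-SVP in the gas phase, in electronic energy, between the separate, relaxed molecules of the two sides. Now the height of the pass. The calculation gives a 4.6 kcal/mol barrier at ωB97M-V/def2-TZVP//B3LYP-D3(BJ)/def2-SVP in the gas phase, in electronic energy, above the complex of the two partners. My final figure is a 0.2 kcal/mol barrier at ωB97M-V/def2-TZVP//B3LYP-D3(BJ)/def2-SVP in the gas phase, in electronic energy, above the separated molecules. The blind forecast of 10.0 kcal/mol for the barrier in electronic energy above the separated molecules at ωB97M-V/def2-TZVP//B3LYP-D3(BJ)/def2-SVP in the gas phase was 9.8 kcal/mol too high.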